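Let us begin with what sits on the board. We draw `o1[cH:7][cH:9][cH:2][cH:5]1`, a five-membered ring whose oxygen stands between C5 and C7, with C9 and C2 as the two inner carbons. Both C5 and C7 are bonded to that oxygen, and each carries one hydrogen. Beside it we draw `CC/[CH:1]=[CH:8]/[N+](=O)[O-]`. Here C1 carries an ethyl group and C8 carries the nitro group, and the two groups are trans across the double bond. The nitro nitrogen has a formal positive charge and one of its oxygens a formal negative charge.

Which atoms have to meet? The whole change reads `o1[cH:7][cH:9][cH:2][cH:5]1.CC/[CH:1]=[CH:8]/[N+](=O)[O-]>>CC[C@H:1]1[C@@H:7]2O[C@@H:5]([CH:2]=[CH:9]2)[C@@H:8]1[N+](=O)[O-]`. Let us take the bonds one at a time. C7-C1 forms and C5-C8 forms, so two new bonds join the two molecules. C1-C8 drops to a single bond. C7-C9 drops to a single bond, C2-C5 drops to a single bond, and C9-C2 rises to a double bond. All of this happens in the same step, and the reacting atoms form a ring of six atoms at the transition state. In the product, C7, C1, C8, C5, C2 and C9 make up a six-membered carbon ring, with the oxygen as a bridge between C5 and C7. The ethyl and nitro groups end up on neighbouring ring carbons.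

Where, then, is the fork? The same bonds change on both paths, and the paths go by two names, exo and endo. The exo path ends at `CC[C@@H:1]1[C@@H:8]([N+](=O)[O-])[C@@H:5]2[CH:2]=[CH:9][C@H:7]1O2` and the endo path ends at `CC[C@H:1]1[C@H:8]([N+](=O)[O-])[C@@H:5]2[CH:2]=[CH:9][C@H:7]1O2`. The two drawings differ at C1 and C8, the carbons that carry the ethyl and nitro groups.

What should we make of this fork from the structures alone? The forecaster reasoned that one of the two groups must sit under the furan ring in either path. The nitro group would sit there on the endo path, and the ethyl group would sit there on the exo path. A flat nitro group should make a weak attractive contact with the ring, and an ethyl group should press on the ring hydrogens and, the forecaster mistakenly thought, on the bridge, though a group under the ring points away from the bridging oxygen. The forecaster expected that the two transition states would lie close, and that the endo path would have the lower barrier.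

What follows is electronic energy at ωB97M-V/def2-TZVP on geometries from B3LYP-D3(BJ)/def2-SVP in the gas phase wherever nothing else is named, with each barrier counted from the separated molecules. On the ordering of the two paths, the blind forecast that the endo path would have the lower barrier holds: the barrier in electronic energy above the separated molecules at ωB97M-V/def2-TZVP//B3LYP-D3(BJ)/def2-SVP in the gas phase on the endo path, 17.9 kcal/mol, is lower than that on the exo path, 19.5 kcal/mol. The size of the gap: the blind forecast of 1.2 kcal/mol for the gap by which the endo path would lie below the other, both barriers taken in electronic energy above the separated molecules at ωB97M-V/def2-TZVP//B3LYP-D3(BJ)/def2-SVP in the gas phase, came out 0.4 kcal/mol too small, which counts as a hit.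

In the calculation, the barrier in electronic energy above the separated molecules at ωB97M-V/def2-TZVP//B3LYP-D3(BJ)/def2-SVP in the gas phase of the endo path lies 1.6 kcal/mol below that of the exo path. On these barriers, the endo path is favoured over the exo path, of the paths computed.

Now we sketch the two saddle points. Bond orders are Wiberg bond orders in the IAO basis, at B3LYP-D3(BJ)/def2-SVP. With that convention on the board, we ask how far the two new bonds have come. The calculation has 1.96 Å for C7-C1 and 2.28 Å for C5-C8 at the exo transition state. Put into words, at the exo transition state, C7-C1 is further along than C5-C8. Next to it we write 1.93 Å for C7-C1 and 2.34 Å for C5-C8 at the endo transition state. The same reading applies here: C7-C1 is further along than C5-C8 at the endo transition state. Where do these saddle points stand along their paths? The transition state is central in both paths. The two paths are about the same in the mean share of their change in bond order that the two forming bonds have made and the synchronicity, all at the transition state. One bond is worth setting side by side: C5-C8 at the exo transition state, 2.28 Å, is shorter than that bond at the endo transition state, 2.34 Å.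

What about the two products, each relaxed on its own? The reaction energy in electronic energy between the separate, relaxed molecules of the two sides at ωB97M-V/def2-TZVP//B3LYP-D3(BJ)/def2-SVP in the gas phase on the exo path, -13.6 kcal/mol, and that on the endo path, -14.0 kcal/mol, are about the same.

One more pair of barriers goes on the board, from the method that gave us the geometries. The barrier in electronic energy above the separated molecules at B3LYP-D3(BJ)/def2-SVP in the gas phase on the exo path, 16.4 kcal/mol, is higher than that on the endo path, 14.3 kcal/mol.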